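Begin with what is drawn on the board: `C1C2C(=O)N(c3cc(O[C@@H](C)[C:6]#[CH:3])c(cc3F)Cl)C(C=2CCC1)=O.c1cc(ccc1C[N:8]=[N+:4]=[N-:7])F>>O(c1c(Cl)cc(c(N2C(=O)C3=C(CCCC3)C2=O)c1)F)[C@H]([c:6]1[n:8]([n:4][n:7][cH:3]1)Cc1ccc(cc1)F)C`. Read the labels with care. C6 is the alkyne carbon that bears the branched carbon with its methyl group and its aryl ether oxygen, and C3 is the terminal alkyne carbon with its hydrogen. In the azide, N8 carries the fluorobenzyl group, N7 is the terminal nitrogen, and N4 is bonded to both. C3-N7 and C6-N8 are the two bonds that form, and the product carries a new five-membered ring.

Read left to right, the step is a cycloaddition of an azide to a terminal alkyne that gives the 1,5-triazole.

What can you say from the drawing? The forecaster had the drawings, the changing bonds, the method and the questions, but no number. The forecaster reasoned that the alkyne was unactivated apart from a mild inductive pull of the oxygen. The distant imide and the halogenated ring should have little electronic effect on the reacting carbons. The barrier should then be close to that of a simple alkyl azide adding to a simple terminal alkyne, with the bending of both partners as the main cost. The forecaster assumed that these two large aromatic partners could stack and attract one another. It reasoned that part of that attraction would be lost at the transition state, and that this loss should add to the barrier. A small further penalty was expected where the branched carbon next to C6 meets the benzyl group on N8.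

And the forming bonds? The forecaster expected the bond to the substituted nitrogen to be somewhat ahead, because that nitrogen carries a large orbital coefficient. It thought that the polarised alkyne would support this. It reasoned that the substitution at C6 would limit that lead, so the difference should be small.

Now to the calculation.

OrbMol v2 (a neural network potential) provided energies and geometries. The potential stands in for ωB97M-V with def2-TZVPD. Energies and geometries both carry a correction from a small network taught on similar steps at the potential's target DFT level.

Barriers are counted from the two partners' complex, in gas-phase electronic energy.

How high is the climb? The calculation yields an activation barrier of 23.8 kcal/mol. Only one starting arrangement and conformer of the partners was followed.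

The blind forecast of 26.0 kcal/mol for the barrier proved 2.2 kcal/mol too high.

And the two sides of the step? Here you have an energy of reaction of -71.1 kcal/mol from one end of the path to the other.

Turn to the bonds themselves. Charges and Wiberg bond orders are those of GFN2-xTB. The saddle point shows C3-N7 with a bond order of 0.29 at the saddle and C6-N8 with a bond order of 0.24. In the alkyne unit you find C3-C6 with a bond order of 2.58. The azide unit has N8-N4 with a bond order of 1.47 and N4-N7 with a bond order of 2.06.

What about distances? Look at the new ring, which has C3-N7 measuring 1.35 Å in the path's last minimum and C6-N8 measuring 1.36 Å at the product end. Now compare the saddle point, where the computed structure shows C3-N7 of length 2.11 Å in the transition state.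

The forecast of 2.21 Å for C3-N7 ended up 0.10 Å too long.

The other forming bond appears as C6-N8 measuring 2.14 Å in the transition state.

The guess of 2.17 Å for C6-N8 lay 0.03 Å too long.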